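`CC(C)OC[C:6]#[CH:5].C1CO[BH:1]O1`

The bonds to be made and broken are C6-B1, C5-H1 and B1-H1, in the reaction `CC(C)OC[C:6]#[CH:5].C1CO[BH:1]O1>>CC(C)OC[C:6](=[CH2:5])[B:1]1OCCO1`.

As drawn, from left to right, this step is a hydroboration of an alkyne by a free monomeric borane, boron and hydrogen adding to one side over four centres.

What are the two molecules? The alkyne `[CH:5]#[C:6]COC(C)C` is terminal, and its triple bond joins C6 and C5. C5 carries one hydrogen. C6 carries a methylene group, and that methylene group is bound to an ether oxygen, which bears an isopropyl group. The borane `[BH:1]1OCCO1` is cyclic. Its boron, B1, stands in a five-membered ring with two oxygens and a two-carbon bridge between them, and its remaining bond goes to H1.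

Which atom receives which partner? Boron goes to the internal carbon of the alkyne: C6-B1 forms at the carbon that carries the methylene group. Hydrogen goes to the terminal carbon: C5-H1 forms there, and B1-H1 breaks. C6-C5 drops from a triple to a double bond.

What is new in the product, `[CH2:5]=[C:6](COC(C)C)[B:1]1OCCO1`? C5 bears two hydrogens, the former H1 among them, and is a methylene end. C6 bears B1 beside its methylene group, and B1 bears C6 in the place of H1.

The two barriers are taken from the separated molecules; one level serves throughout, B3LYP-D3(BJ)/def2-SVP, for geometries and harmonic frequencies too; free energies are for ideal gases at 1 atm each, 298.15 K; in this class two molecules meet at the saddle point.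

A free energy of activation holds more than the electronic barrier: the changes in zero-point energy and thermal enthalpy, and the entropy change times minus the temperature.

The correction of +12.5 kcal/mol carries this step's electronic barrier, 29.5 kcal/mol, to the barrier in free energy, 42.0 kcal/mol.

Two molecules become one unit at the saddle point, so free motion turns into vibration: the entropy term alone comes to +12.8 kcal/mol.

The median of the corrections over 126 counted steps of this class is +12.8 kcal/mol; between +11.2 kcal/mol and +14.2 kcal/mol lie four of five; the step told here lies inside that range.

A margin of 1.6 kcal/mol around the electronic barrier plus 12.8 kcal/mol took in at least four in five of these steps: keep it for a further step.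

The rule's answer for this step is 42.3 kcal/mol, the calculated barrier 42.0 kcal/mol; they part by 0.3 kcal/mol: inside the margin.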